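`C[N:7]1[C:1](=[O:9])[C:4](=O)[C:8](Cl)=[C:2]1c1c(F)c(F)c(F)c(F)c1F>>C/[N:7]=[C:2](\c1c(F)c(F)c(F)c(F)c1F)[C:8](Cl)=[C:4]=O.[C-:1]#[O+:9]`

`C[N:7]1[C:1](=[O:9])[C:4](=O)[C:8](Cl)=[C:2]1c1cccc(Cl)c1>>C/[N:7]=[C:2](\c1cccc(Cl)c1)[C:8](Cl)=[C:4]=O.[C-:1]#[O+:9]`

The two reactions shown share their class: either one, taken from left to right as drawn, is a loss of carbon monoxide from a pyrrole-2,3-dione to an imidoylketene.

The pentafluorophenyl member and the 3-chlorophenyl member share the same left-hand frame: a five-membered ring of one nitrogen and four carbons. Its atoms run N7, C1, C4, C8, C2 and close back on N7. N7 bears a methyl group, C8 a chlorine atom, and C1 and C4 each a carbonyl oxygen, the one on C1 being O9. The right-hand side of each reaction holds two molecules: an open-chain imidoylketene and carbon monoxide, which consists of C1 and O9. Two ring bonds are gone, N7-C1 and C1-C4, and the ring is gone with them. No pair of atoms is bonded on the right-hand side that is unbonded on the left-hand side; what the right-hand side has in addition are multiple bonds. N7-C2 rises to a double bond, the imine of the chain. C4-C8 rises to a double bond, the ketene unit. C8-C2 drops to a single bond. C1-O9, a double bond on the left-hand side, is a triple bond on the right-hand side.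

The one group that is changed is the aryl ring on C2: a phenyl ring with five fluorine atoms in the pentafluorophenyl member, and a phenyl ring with a single chlorine atom meta to the bond to C2 in the 3-chlorophenyl member. On the left-hand side this group stands on C2, a ring atom bonded to N7 and C8. On the right-hand side it stands on C2 as well, the imine carbon. In both reactions it therefore sits directly on an atom whose bonds change, and next to N7, an end of the broken bond N7-C1.

The reaction energies compared are electronic ones, for the gas phase; a difference of 1.0 kcal/mol or less is too close to call; above that, the lower reaction energy is the more negative or less positive one; either member's reaction energy is a difference between the separate, relaxed molecules of the two sides: right-hand side less left-hand side; the same structures, those optimised at B3LYP-D3(BJ)/def2-SVP, are used at both levels. For the reaction energy at B3LYP/def2-SVP the calculation returns 39.9 kcal/mol for the pentafluorophenyl member and 42.3 kcal/mol for the 3-chlorophenyl member: a difference of 2.4 kcal/mol, and the pentafluorophenyl member lies lower. The reaction energies at B3LYP-D3(BJ)/def2-SVP are 43.8 kcal/mol (the pentafluorophenyl member) and 46.4 kcal/mol (the 3-chlorophenyl member): the pentafluorophenyl member is lower in reaction energy by 2.6 kcal/mol. On paper, the 3-chlorophenyl member's reaction forwards and the pentafluorophenyl member's backwards add up to an exchange, whose energy is the 3-chlorophenyl member's reaction energy less the pentafluorophenyl member's. Putting B3LYP-D3(BJ)/def2-SVP in place of B3LYP/def2-SVP shifts the pentafluorophenyl member's reaction energy by +3.9 kcal/mol and the 3-chlorophenyl member's by +4.1 kcal/mol; that takes the difference from +2.4 kcal/mol to +2.6 kcal/mol: a change of 0.2 kcal/mol. The count for this class covers 252 pairs built from 158 reactions: 0.1 kcal/mol is the median size of a difference's change, 4.0 kcal/mol that of a reaction energy's shift; in eight pairs out of ten the change is 0.3 kcal/mol or less; of 201 pairs with a lower member at B3LYP/def2-SVP, that member is still the lower at B3LYP-D3(BJ)/def2-SVP in 194, the other one in none, and the call is too close in 7; this pair was itself counted for the class. On a further pair from this class, the difference at B3LYP/def2-SVP is kept as the estimate at B3LYP-D3(BJ)/def2-SVP, with 0.3 kcal/mol either way covering eight cases out of ten; of the 201 ranked pairs the ranking survives in 194; single reaction energies are shifted at least twice as much, 4.0 kcal/mol against 0.1 kcal/mol in the median; the 0.3 kcal/mol reflects how the differences scatter, not how accurate either level is. The rule, applied to this pair, misses by 0.2 kcal/mol, within the 0.3 kcal/mol allowed; and the pentafluorophenyl member keeps the lower reaction energy from B3LYP/def2-SVP to B3LYP-D3(BJ)/def2-SVP.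

How often such an estimate holds was counted on some computed cases of the class; for further cases it may hold less often.

On the same geometries the more reliable ωB97M-V/def2-TZVP gives reaction energies of +33.5 kcal/mol for the pentafluorophenyl member and +36.0 kcal/mol for the 3-chlorophenyl member.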